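Student: In this step, which carbon of the chain between the amino group and the carboxylic acid group changes its charge most on the way to the transition state?

Tutor: Here is the reaction as drawn: `C[CH2:3]/[C:4](=[CH:1]\C(=O)O)[NH2:9]>>C[CH2:3][CH:1](C(=O)O)[C-:4]=[NH2+:9]`. The reactant is an unsaturated acid with an amino group and an ethyl group on the same alkene carbon. In the product the ethyl group sits on the neighbouring carbon, next to the acid group. C3-C1 forms and C3-C4 breaks.

In e, and in the order reactant end of the path, transition state, product end, the labelled atoms bear these IAO charges, at B3LYP-D3(BJ)/def2-SVP: N9 -0.44, -0.43, -0.31; C4 0.18, -0.12, -0.14; C3 -0.24, -0.17, -0.21; C1 -0.32, -0.15, -0.15.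

C4 is the alkene carbon that bears the amino group and, in the reactant, the ethyl group; in the product it is drawn with a formal negative charge beside a positive nitrogen. For this atom the calculation finds that on the way to the transition state C4 has become more negative by 0.30 e: the largest such shift among the labelled atoms. C1 is the other alkene carbon, the one that bears the carboxylic acid group and receives the methylene carbon of the ethyl group. In the computed charges, on the way to the transition state C1 has become more positive by 0.17 e: the largest such shift among the labelled atoms. By the transition state the larger part of the shift in charge on the labelled atoms has taken place.

The Wiberg bond orders (IAO basis, at B3LYP-D3(BJ)/def2-SVP) of the bonds that change, again at the reactant end of the path, the transition state and the product end: C3-C1 0.01, 0.45, 0.98; C3-C4 1.01, 0.45, 0.02; C4-N9 1.24, 1.35, 1.70; C4-C1 1.60, 1.39, 1.03.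

C3 is the methylene carbon of the ethyl group, and with C4 and C1 it closes the three-membered ring of the transition state, while N9 of the amino group stands outside that ring. C3-C4 and C3-C1 make up 52% and 48% of the stretching of the two forming and breaking bonds in the transition state's imaginary mode (680i cm-1): about even shares. Reactant end of the path, transition state, product end: in that order, the sum of the Wiberg orders of the changing bonds that end at one atom: C4 (C3-C4, C4-N9 and C4-C1): 3.85, 3.19, 2.75, the transition state's neither the lowest nor the highest of the three by as much as 0.10; C1 (C3-C1 and C4-C1): 1.61, 1.84, 2.01, the transition state's neither the lowest nor the highest of the three by as much as 0.10.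

For the passage of the ethyl group from the amino-bearing carbon to its neighbour, the optimised path has a barrier in electronic energy above the minimum at the reactant end of the path at ωB97M-V/def2-TZVP//B3LYP-D3(BJ)/def2-SVP in the gas phase that comes to 85.5 kcal/mol.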